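`N[C:4](N)=[N:7]O.C[CH2:2][CH3:1]`

On C4 of the first reactant sit two amino groups, on N7 next to it sits a hydroxyl group, and in the second reactant a methyl group sits on C2, the neighbour of C1: `N[C:4](N)=[N:7]O.C[CH2:2][CH3:1]>>C[CH:2]=[CH2:1].N[CH:4](N)[NH:7]O`. The steps of one class all share one pattern of changing bonds between the same elements; in this step a carbon-hydrogen bond forms, a hydrogen-nitrogen bond forms, two carbon-hydrogen bonds break, a carbon-carbon single bond becomes a double bond and a carbon-nitrogen double bond becomes a single bond; the members are steps that start from two molecules, taken from a public data set and computed anew. Of a structure only the changing bonds, and which of them have an atom in common, decide on membership; 9 non-hydrogen atoms is the largest member's size.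

What are the two molecules? `N[C:4](N)=[N:7]O` is hydroxyguanidine, with C4 joined to N7 by a double bond. `C[CH2:2][CH3:1]` is propane: C2 is its central carbon and bears H2 among its hydrogens, and C1 is a terminal carbon and bears H1 among its hydrogens.

Which atoms exchange partners? Two hydrogens leave neighbouring carbons of propane and arrive on the two neighbouring atoms of the double bond in hydroxyguanidine. C2-H2 breaks and H2-C4 forms; C1-H1 breaks and H1-N7 forms. At the saddle point the reacting atoms C1, C2, H2, C4, N7 and H1 form a ring of six atoms.

What is new in the products? C2-C1 rises to a double bond in propene, `[CH2:1]=[CH:2]C`, where C2 bears the methyl group and one hydrogen, and C1 bears two hydrogens. C4-N7 drops to a single bond in `N[CH:4](N)[NH:7]O`, where C4 now bears the former H2 and the two amino groups, and N7 bears the former H1 and the hydroxyl group.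

Both barriers are electronic energies in the gas phase, counted from the separated molecules, on geometries from B3LYP-D3(BJ)/def2-SVP.

+8.5 kcal/mol: by so much this step's barrier moves from B3LYP-D3(BJ)/def2-SVP, 61.9 kcal/mol, to ωB97M-V/def2-TZVP, 70.4 kcal/mol. The class's own record, 54 steps computed alike: a median move of +9.5 kcal/mol, eight of ten from +8.4 kcal/mol to +11.5 kcal/mol: this step lies inside that span. For a next step computed alike expect the barrier at ωB97M-V/def2-TZVP within 2.0 kcal/mol of its barrier at B3LYP-D3(BJ)/def2-SVP plus the class's median: in the class itself that held for eight of ten or more of the steps. With nothing added this step's barriers at B3LYP-D3(BJ)/def2-SVP and at ωB97M-V/def2-TZVP lie 8.5 kcal/mol apart; the sum with the median, 71.4 kcal/mol, is 1.0 kcal/mol off, within the allowance. This step is one of the 54 steps counted.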